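The forecaster could see the drawn structures, the list of bonds that change, and the level and medium of the calculation; it could see no energy, no length and no bond order. The reactant is `CC(=O)C[N:1](C)[CH:5](C)[OH:8]`. In it C5 carries a methyl group, the hydrogen H5, the hydroxyl oxygen O8 and the amine nitrogen N1, and N1 in turn carries a methyl group and the methylene group of a ketone chain. The products are `[H]/[O+:8]=[C-:5]\C` and `CC(=O)C[NH:1]C`. Set side by side, the drawings show that C5-H5 breaks, that C5-N1 breaks, and that N1-H5 forms. The three reacting atoms N1, C5 and H5 make up a ring of three atoms at the transition state. The fragment that keeps C5 is drawn with a formal negative charge on C5 and a formal positive charge on O8, joined by a double bond.

The forecaster reasoned that the hydroxyl oxygen alone made the divalent carbon tolerable, by donating a lone pair into the empty orbital on carbon. It thought that nothing in the molecule would stabilise this fragment against the closed-shell reactant, so the step should cost a great deal of energy. The forecaster argued that the back reaction should meet almost no barrier, so the forward barrier should lie close to the reaction energy. From a transition state expected to sit near the products in energy, the forecaster inferred that its geometry should look like theirs. It pictured the bond from carbon to hydrogen as stretched beyond its normal length, and it pictured the bond from nitrogen to hydrogen as mostly made. The forecaster concluded that the transition state would be late.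

The geometry comes before the energies. At the saddle point the calculation gives lengths of 1.32 Å for N1-H5 and 1.24 Å for C5-H5 and 2.29 Å for C5-N1 at the transition state. For what follows, bond orders are Wiberg bond orders in the IAO basis and charges are IAO charges, at B3LYP-D3(BJ)/def2-SVP on the data set's geometries. The ring of three atoms shows an N1-H5 bond order of 0.35 at the transition state, a C5-H5 bond order of 0.57 and a C5-N1 bond order of 0.49. For the bond to oxygen the calculation gives a C5-O8 bond order of 1.27. On the shares of change: N1-H5 stands at 37% of its change in bond order, and C5-H5 stands at 38% of its change in bond order. By this measure N1-H5 is less far along than the mostly made bond that the forecaster pictured. For the bond to the departing amine, C5-N1 stands at 48% of its change in bond order. Over the set, the three forming and breaking bonds have made 41% of their change in bond order on average.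

On the energies, the level is B3LYP-D3/TZVP in the gas phase and the energies are given in electronic energy, unless something else is named; a barrier is counted from the reactant as the data set optimised it on its own. The saddle point and the energies, at B3LYP-D3/TZVP, come from the RGD1 data set, which assigned the saddle point to this reaction with a trained classifier and reports no path followed from it at a DFT level; ours, on the data set's geometries, are the bond orders and charges, at B3LYP-D3(BJ)/def2-SVP. For the forward direction the calculation gives a barrier of 68.2 kcal/mol in electronic energy at B3LYP-D3/TZVP in the gas phase (above the reactant as the data set optimised it on its own). Between the two sides it gives a reaction energy in electronic energy at B3LYP-D3/TZVP in the gas phase (between the molecules of the two sides, each as the data set optimised it on its own) that comes to 59.2 kcal/mol. For the way back it gives a 9.0 kcal/mol reverse barrier in electronic energy at B3LYP-D3/TZVP in the gas phase (above the separate products, each as the data set optimised it on its own). At this level, with the products taken separately, the reverse barrier is higher, and the forward barrier further above the reaction energy, than the forecaster expected.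

The verdicts can now be taken item by item. On the barrier: the blind forecast of 68.0 kcal/mol for the barrier in electronic energy at B3LYP-D3/TZVP in the gas phase (above the reactant as the data set optimised it on its own) was 0.2 kcal/mol too low, which counts as a hit. On the forming bond: the blind forecast of 1.25 Å for N1-H5 at the transition state was 0.07 Å too short, which counts as a hit. On the breaking bond to hydrogen: the forecast of 1.45 Å for C5-H5 was 0.21 Å too long. On the position of the saddle point: the blind forecast that the transition state would be late does not hold: the saddle point is central.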